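`C[C:3]1=[CH:4][C@H:7]2[C:6](=O)[O:8][C@@H:1]1[CH:11]=[C:2]2C1CC1`

A methyl group on C3 and a cyclopropyl group on C2 are the substituents next to the reacting atoms in the step `C[C:3]1=[CH:4][C@H:7]2[C:6](=O)[O:8][C@@H:1]1[CH:11]=[C:2]2C1CC1>>C[c:3]1[cH:4][cH:7][c:2](C2CC2)[cH:11][cH:1]1.O=[C:6]=[O:8]`. As drawn, from left to right, this step is a retro-Diels-Alder loss of carbon dioxide from the bicyclic adduct of a 2-pyrone and an alkyne. The reactant `C[C:3]1=[CH:4][C@H:7]2[C:6](=O)[O:8][C@@H:1]1[CH:11]=[C:2]2C1CC1` is a bicyclic compound whose two bridgehead carbons, C7 and C1, each carry one hydrogen. Three two-atom bridges join them: C4 and C3 with a drawn double bond between them, C2 and C11 with another, and the ester group, in which C6 bears the carbonyl oxygen and is bonded to C7 while O8 is bonded to C1. On the product side stand two separate molecules: `C[c:3]1[cH:4][cH:7][c:2](C2CC2)[cH:11][cH:1]1`, a benzene ring carrying the methyl and cyclopropyl groups para to each other, and carbon dioxide, `O=[C:6]=[O:8]`, made up of C6, O8 and the carbonyl oxygen. Two bonds break: C7-C6 and C1-O8. Between atoms that are unbonded in the reactant, no new bond appears. O8-C6 rises to a double bond. C7-C4, C7-C2, C3-C1 and C1-C11 gain double-bond character as bonds of the benzene ring, to which C4-C3 and C2-C11, drawn double in the reactant, also belong. C7 and C1 are stereocentres in the reactant, and the product side has none. Both levels are run on one set of geometries, from B3LYP-D3(BJ)/def2-SVP; reaction energies are differences between the separate, relaxed molecules of the two sides; the comparison is of electronic energies in the gas phase. This step's reaction energy is -42.3 kcal/mol at M06-2X/def2-TZVP and -39.8 kcal/mol at ωB97M-V/def2-TZVP; that is a shift of +2.5 kcal/mol. Within the class, over 367 counted steps, the shift has a median of +2.7 kcal/mol, eight of ten from +2.4 kcal/mol to +3.2 kcal/mol; this step, one of those counted, lies inside that span. For a further step in this class, the reaction energy at ωB97M-V/def2-TZVP is estimated as the one at M06-2X/def2-TZVP plus 2.7 kcal/mol, usually to within 0.5 kcal/mol (how far that span reaches from its median); such a margin covers the move from one level to the other and says nothing of the error left at the second. Worked on this step, -42.3 kcal/mol plus 2.7 kcal/mol makes -39.6 kcal/mol, against -39.8 kcal/mol at ωB97M-V/def2-TZVP; the difference, 0.2 kcal/mol, is inside the margin.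

How often such an estimate holds was counted on some computed cases of the class; for further cases it may hold less often.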